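Begin at the reactant end of the path, before any bond has started to change. You have two separate molecules there, and the whole change as drawn is `O=[C:6]=[CH:8]F.c1ccc(CC[CH:1]=[O:3])cc1>>O=[C:6]1[C@H:8](F)[C@H:1](CCc2ccccc2)[O:3]1`. As drawn, from left to right, this step is a [2+2] cycloaddition of a ketene with a carbonyl compound to a beta-lactone.

What do you see on the left? One molecule is the ketene `O=[C:6]=[CH:8]F`. Its middle carbon, C6, carries two double bonds, one to an oxygen without a label and one to C8, and it bears no hydrogen. And C8? It bears a fluorine and a hydrogen. The other molecule is the aldehyde `c1ccc(CC[CH:1]=[O:3])cc1`. Here C1 holds a double bond to O3, a hydrogen, and a chain of two methylene groups that ends in a phenyl ring. O3 is bonded to C1 alone.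

Which atoms meet? Read the product, `O=[C:6]1[C@H:8](F)[C@H:1](CCc2ccccc2)[O:3]1`. Two bonds form: C8-C1 closes between the carbon with the fluorine and the aldehyde carbon, and C6-O3 closes between the ketene's carbonyl carbon and the aldehyde oxygen. What becomes of the double bonds? C8-C6 drops to a single bond, and C1-O3 drops to a single bond. The bond from C6 to its unlabelled oxygen stays double in the drawing, and C6 remains a carbonyl carbon.

Now walk round the product: from C6 to C8, from C8 to C1, from C1 to O3, and from O3 to C6. The product holds a four-membered ring.

Where have the groups gone? Count the bonds atom by atom. C8 now has four single bonds, to the fluorine, to its hydrogen, to C6 and to C1. C1 also has four single bonds, to its hydrogen, to the first methylene group of the chain, to O3 and to C8. O3 has two single bonds, to C1 and to C6. C8 and C1 are neighbours in the product, with the fluorine on C8 and the chain on C1, and the drawing gives a defined configuration at both. The phenyl ring and the two methylene groups stay as they were drawn on the left.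

At B3LYP-D3(BJ)/def2-SVP in the gas phase: electronic energies, counted from the complex of the two partners; a bond's progress is the share made of its change in Wiberg bond order between the path's two ends. 16.7 kcal/mol is the barrier, -35.8 kcal/mol the reaction energy. At the saddle point C8-C1 measures 2.35 Å (bond order 0.24) and C6-O3 measures 1.85 Å (bond order 0.37). On the mean the two forming bonds have come 30% of their way at the saddle point; the 342 steps of its class computed alike show a median of 34%, eight of ten between 29% and 41%: this step lies at the lower edge of that span. Of these steps the half with a reaction energy of -30.7 kcal/mol or under has its saddle points at a median of 32%, the other half at 36%: in this class the two halves do not part clearly; this step is of the more downhill half. Over 87 classes computed alike the classes' saddle points lie at a median of 27% in the most downhill third of the classes, by their median reaction energies (-107.9 kcal/mol to -31.5 kcal/mol), of 39% in the middle third and of 51% in the third at the uphill end (-9.5 kcal/mol to +39.7 kcal/mol); this step's class, at -30.7 kcal/mol, stands in the middle third; for related steps textbooks know this direction, the more downhill the earlier the saddle point, as the Hammond postulate.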